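Notes to self on this cycloaddition, starting from the drawings. The diene is `CS(=O)(=O)[C:2]([CH:3]=[CH2:9])=[CH2:4]`: a methylsulfonyl group sits on C2, an inner carbon, while C4 and C9 are the two methylene ends and C3 carries only hydrogen. The partner is `N#C/[CH:5]=[CH:7]/Cl`: the cyano group is on C5, the chlorine on C7, and the two stand trans across the double bond. The product is `CS(=O)(=O)[C:2]1=[CH:3][CH2:9][C@H:7](Cl)[C@@H:5](C#N)[CH2:4]1`, a cyclohexene.

Reading the bond changes off the drawings: C9-C7 forms and C4-C5 forms. C3-C2 rises to a double bond. C9-C3 drops to a single bond, C2-C4 drops to a single bond, and C7-C5 drops to a single bond. The pairing puts the cyano-bearing carbon next to C4, the methylene end attached to the sulfonyl-bearing C2, and the chlorine-bearing carbon next to C9. At the saddle point the reacting atoms form a ring of six atoms, and the approach is endo.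

How high is the barrier, and how does the number depend on the level that evaluates it? Convention before any energy: the level is B3LYP-D3(BJ)/def2-SVP in the gas phase and the energies are given in electronic energy, unless something else is named; a barrier is counted from the separated molecules. The saddle point and the minima on both sides were optimised at that level only; every other level below is a single point on those structures.

At the geometry's own level the calculation finds a 12.6 kcal/mol barrier in electronic energy above the separated molecules at B3LYP-D3(BJ)/def2-SVP in the gas phase, along with a reaction energy of -50.3 kcal/mol in electronic energy between the separate, relaxed molecules of the two sides at B3LYP-D3(BJ)/def2-SVP in the gas phase.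

Next, the closest relative by name. The single points come to a 23.2 kcal/mol barrier in electronic energy above the separated molecules at B3LYP/def2-SVP//B3LYP-D3(BJ)/def2-SVP in the gas phase. As for the shift, in electronic energy in the gas phase, the change from B3LYP-D3(BJ)/def2-SVP to B3LYP/def2-SVP//B3LYP-D3(BJ)/def2-SVP raises the barrier, counted from the separated molecules, by 10.6 kcal/mol.

Then the three levels that share a name, one basis set at a time. What comes out is a 16.0 kcal/mol barrier in electronic energy above the separated molecules at M06-2X/6-31G(d)//B3LYP-D3(BJ)/def2-SVP in the gas phase. In electronic energy in the gas phase, the change from B3LYP-D3(BJ)/def2-SVP to M06-2X/6-31G(d)//B3LYP-D3(BJ)/def2-SVP raises the barrier, counted from the separated molecules, by 3.4 kcal/mol. The next basis set yields a 16.7 kcal/mol barrier in electronic energy above the separated molecules at M06-2X/6-311+G(d,p)//B3LYP-D3(BJ)/def2-SVP in the gas phase. In electronic energy in the gas phase, the change from B3LYP-D3(BJ)/def2-SVP to M06-2X/6-311+G(d,p)//B3LYP-D3(BJ)/def2-SVP raises the barrier, counted from the separated molecules, by 4.1 kcal/mol. For the third, in electronic energy in the gas phase, the change from B3LYP-D3(BJ)/def2-SVP to M06-2X/def2-TZVP//B3LYP-D3(BJ)/def2-SVP raises the barrier, counted from the separated molecules, by 6.4 kcal/mol.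

One level remains, and there in electronic energy in the gas phase, the change from B3LYP-D3(BJ)/def2-SVP to ωB97X-D/def2-TZVP//B3LYP-D3(BJ)/def2-SVP raises the barrier, counted from the separated molecules, by 7.8 kcal/mol.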